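A: The starting structure is `CCC[C:6]1=[C:8](C#N)[C@H:4]2O[C@@H:7]1[CH:3]=[CH:1]2`. C6 and C8 share one double bond; C6 bears the propyl group and C8 the cyano group. C1 and C3 share the second double bond and carry hydrogens alone. C4 and C7 are the bridgeheads, each with one hydrogen, and the ring oxygen joins them.

B: Which groups sit next to the bonds that could break?

A: C4 is bonded to C8 and C1, and C7 is bonded to C6 and C3. So each bridgehead holds one bond to each carbon bridge, and the substituents stand directly on one of those bridges.

B: Then what is the fork?

A: Either carbon bridge can leave as an alkyne, while the oxygen and the remaining carbons close into a furan. One path is `CCC[C:6]1=[C:8](C#N)[C@H:4]2O[C@@H:7]1[CH:3]=[CH:1]2>>CCC[C:6]#[C:8]C#N.o1[cH:4][cH:1][cH:3][cH:7]1`. There C4-C8 and C7-C6 break, the alkyne leaves with the propyl and cyano groups, and plain furan remains. The other path is `CCC[C:6]1=[C:8](C#N)[C@@H:4]2O[C@H:7]1[CH:3]=[CH:1]2>>CCC[c:6]1[c:8](C#N)[cH:4]o[cH:7]1.[CH:1]#[CH:3]`. There C4-C1 and C7-C3 break, acetylene leaves, and the furan keeps both substituents. The reactants drawn for the two paths are mirror images, and either enantiomer can take either path.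

B: What would one expect from the structures alone?

A: The forecaster reasoned that both paths would be the same type of pericyclic cleavage. It reasoned that the choice would rest on which bonds would stretch readily and which fragments would be stabilized. The forecaster thought that bare acetylene would have nothing to accept the electron density leaving the breaking bonds. The forecaster argued that the cyano group on C8 would lower the empty orbital of its bridge and strengthen the frontier interaction with the furan. The forecaster expected that the cyano-bearing bridge would leave with the lower barrier, and that the margin would be moderate.

B: What does the calculation give for the two barriers?

A: Barriers are counted from the reactant at its lowest located minimum; unless something else is named they are given in electronic energy, in the gas phase, at ωB97M-V/def2-TZVP//B3LYP-D3(BJ)/def2-SVP. The blind forecast that the loss of more substituted bridge path would have the lower barrier holds: the barrier in electronic energy above the reactant at its lowest located minimum at ωB97M-V/def2-TZVP//B3LYP-D3(BJ)/def2-SVP in the gas phase on the loss of less substituted bridge path, 43.5 kcal/mol, is higher than that on the loss of more substituted bridge path, 39.6 kcal/mol.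

B: And the size of the gap?

A: The blind forecast of 5.0 kcal/mol for the gap by which the loss of more substituted bridge path would lie below the other, both barriers taken in electronic energy above the reactant at its lowest located minimum at ωB97M-V/def2-TZVP//B3LYP-D3(BJ)/def2-SVP in the gas phase, came out 1.1 kcal/mol too large, which counts as a hit.

B: How do the two paths stand in the calculation?

A: The loss of more substituted bridge path is favoured over the loss of less substituted bridge path, of the paths computed. Counted directly, the barrier in electronic energy above the reactant at its lowest located minimum at ωB97M-V/def2-TZVP//B3LYP-D3(BJ)/def2-SVP in the gas phase of the loss of less substituted bridge path lies 3.9 kcal/mol above that of the loss of more substituted bridge path.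

B: What do the two saddle points look like?

A: The charges are IAO charges and the bond orders are of Wiberg's kind, in the IAO basis, at B3LYP-D3(BJ)/def2-SVP. Take the path that expels C6 and C8. The optimised structure has 2.33 Å for C4-C8 and 1.99 Å for C7-C6 at the transition state of the loss of more substituted bridge path. At the transition state of the loss of more substituted bridge path, C7-C6 is less advanced than C4-C8, and the transition state of the loss of more substituted bridge path is central.

B: And the path that expels C1 and C3?

A: Its optimised structure has 2.08 Å for C4-C1 and 2.24 Å for C7-C3 at the transition state of the loss of less substituted bridge path, and the transition state of the loss of less substituted bridge path is late.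

B: What about the charges at the bridgeheads and on the leaving carbons?

A: The two paths are about the same in the charge on C4 and the charge on C7, all at the transition state. The leaving carbons are where the paths differ. One saddle point has a charge of 0.01 e on C6 at the transition state of the loss of more substituted bridge path and a charge of -0.14 e on C8. The other has a charge of -0.21 e on C3 at the transition state of the loss of less substituted bridge path and a charge of -0.21 e on C1.

B: How do the separated products compare with the reactant?

A: The reaction energy in electronic energy between the separate, relaxed molecules of the two sides at ωB97M-V/def2-TZVP//B3LYP-D3(BJ)/def2-SVP in the gas phase on the loss of more substituted bridge path, 16.1 kcal/mol, is lower than that on the loss of less substituted bridge path, 18.1 kcal/mol.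

B: And at the level used for the geometries?

A: The barrier in electronic energy above the reactant at its lowest located minimum at B3LYP-D3(BJ)/def2-SVP in the gas phase on the loss of more substituted bridge path, 31.9 kcal/mol, is lower than that on the loss of less substituted bridge path, 38.4 kcal/mol.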